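Read from the drawing, the chloro reaction is `Cl/[CH:3]=[CH:4]\[CH:7]=[CH2:5].c1coc([CH:1]=[O:2])n1>>Cl[C@H:3]1[CH:4]=[CH:7][CH2:5][O:2][C@@H:1]1c1ncco1` and the methoxy reaction is `CO/[CH:3]=[CH:4]\[CH:7]=[CH2:5].c1coc([CH:1]=[O:2])n1>>CO[C@H:3]1[CH:4]=[CH:7][CH2:5][O:2][C@@H:1]1c1ncco1`. Both start from the same aldehyde, `[O:2]=[CH:1]c1ncco1`, whose carbonyl carbon C1 carries the oxazole ring and whose carbonyl oxygen is O2. The dienes are `[CH2:5]=[CH:7]/[CH:4]=[CH:3]\Cl` and `[CH2:5]=[CH:7]/[CH:4]=[CH:3]\OC`. They differ in one group, a chlorine atom or a methoxy group, and that group stands on C3, a diene terminus that gains a bond. The other terminus, C5, is a methylene end with no substituent. C3-C1 forms at one end and C5-O2 forms at the other, so a six-membered ring closes. In the product the group stays on C3, next to C1, which still carries the oxazole ring.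

From the structures, the forecaster expected the electron-poor carbonyl to take density from the diene, so a richer diene should have a lower barrier. The forecaster judged methoxy to be a strong donor through its oxygen lone pair, and it judged chloro to be a much weaker donor that would withdraw inductively. The forecaster reasoned that a donor at C3 would place the larger orbital coefficient at C5, and it inferred that pairing C1 with C3 would cost the methoxy diene part of its advantage. The forecaster concluded that the methoxy member would still have the lower barrier, and it guessed a size for the gap.

The setting, unless another is named: electronic energy, ωB97M-V/def2-TZVP//B3LYP-D3(BJ)/def2-SVP, the gas phase, with a barrier measured from the separated molecules. The blind forecast that the methoxy member would have the lower barrier holds: the barrier in electronic energy above the separated molecules at ωB97M-V/def2-TZVP//B3LYP-D3(BJ)/def2-SVP in the gas phase for the chloro member, 28.1 kcal/mol, is higher than that for the methoxy member, 26.0 kcal/mol. As for the size of the gap, the blind forecast of 3.0 kcal/mol for the gap by which the methoxy member would lie below the other, both barriers taken in electronic energy above the separated molecules at ωB97M-V/def2-TZVP//B3LYP-D3(BJ)/def2-SVP in the gas phase, came out 0.9 kcal/mol too large, which counts as a hit. Set directly side by side, the barrier in electronic energy above the separated molecules at ωB97M-V/def2-TZVP//B3LYP-D3(BJ)/def2-SVP in the gas phase of the chloro member lies 2.1 kcal/mol above that of the methoxy member.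

The transition states come next. By bond order is meant the Wiberg bond order in the IAO basis, by charge the IAO charge, at B3LYP-D3(BJ)/def2-SVP. The group stands on C3, and the bond to ask about is C3-C1, then C5-O2. The two members are about the same in the C3-C1 distance, the charge on C5 and the charge on O2, all at the transition state. The optimised chloro structure has C3-C1 at 2.12 Å and C5-O2 at 1.95 Å at the transition state of the chloro member, and the optimised methoxy structure has C3-C1 at 2.09 Å and C5-O2 at 1.92 Å at the transition state of the methoxy member.

The atom that bears the group is the place to look at the charge. On that atom, the charge on C3 at the transition state of the methoxy member, 0.06 e, is more positive than that at the transition state of the chloro member, -0.16 e. Across the forming bond, at the carbonyl carbon, the charge on C1 at the transition state of the methoxy member, 0.10 e, is more negative than that at the transition state of the chloro member, 0.13 e. Along the path, the transition state is central in both members.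

The products remain to be compared. Where the step ends, the reaction energy in electronic energy between the separate, relaxed molecules of the two sides at ωB97M-V/def2-TZVP//B3LYP-D3(BJ)/def2-SVP in the gas phase for the methoxy member, -24.8 kcal/mol, is higher than that for the chloro member, -27.9 kcal/mol. A final look goes back to the barriers, where the barrier in electronic energy above the separated molecules at B3LYP-D3(BJ)/def2-SVP in the gas phase for the chloro member, 22.8 kcal/mol, is higher than that for the methoxy member, 21.1 kcal/mol.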